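`N/[CH:1]=[C:5](/O)C[C:3](=O)[OH:7]`

Bonds to sort out among C1, C3, C5 and O7, starting from the drawing: `N/[CH:1]=[C:5](/O)C[C:3](=O)[OH:7]>>N[C@@H:1]([OH:7])[C@:5]1(O)C[C:3]1=O`.

A class here gathers steps in which the same bonds change; in this step a carbon-carbon bond forms, a carbon-oxygen bond forms, a carbon-oxygen bond breaks and a carbon-carbon double bond becomes a single bond; its fellow members are steps that start from one molecule, from a public data set, recomputed here. Membership goes by the changing bonds and by which of them share an atom, not by what else the molecule bears; the largest member has 10 non-hydrogen atoms.

C3-C5 forms and C1-O7 forms; C3-O7 breaks, and C1-C5 drops to a single bond. The reactant is one open chain of four carbons: C1, C5, an unlabelled methylene carbon, then C3. C1 carries the amino group and one hydrogen, and it is double-bonded to C5. C5 carries a hydroxyl group and the methylene carbon, which links it to C3. C3 is the carbon of a carboxylic acid group, with a carbonyl oxygen and the hydroxyl oxygen O7, and O7 has its own hydrogen. At the saddle point the reacting atoms C1, C5, C3 and O7 form a ring of four atoms.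

New in the product is a three-membered ring of C3, C5 and the methylene carbon: a cyclopropanone, with C3 as its ketone carbon. C5 now bears a hydroxyl group and C1 on that ring. C1 bears the amino group, one hydrogen and O7 as a hydroxyl group. Both C1 and C5 are stereocentres as drawn.

The geometries come from B3LYP-D3(BJ)/def2-SVP; the barriers, electronic energies in the gas phase, count from the minimum at the reactant end of the path. -1.8 kcal/mol: by so much this step's barrier moves from M06-2X/def2-TZVP, 84.5 kcal/mol, to ωB97M-V/def2-TZVP, 82.7 kcal/mol. The 125 steps of its class computed alike show -2.7 kcal/mol in the median for that change, eight of ten between -3.8 kcal/mol and -1.8 kcal/mol: this step lies at the upper edge of that span. With the median of the class added, the barrier at M06-2X/def2-TZVP met the one at ωB97M-V/def2-TZVP within 1.1 kcal/mol in eight of ten or more of the counted steps; the same sum and allowance serve for a next step computed alike. This step's own barriers, 84.5 kcal/mol at M06-2X/def2-TZVP and 82.7 kcal/mol at ωB97M-V/def2-TZVP, differ by 1.8 kcal/mol; adding the median gives 81.8 kcal/mol and leaves 0.9 kcal/mol: within the allowance. This step is one of the 125 steps counted.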